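At the reactant end of the path, every bond stands as drawn on the left-hand side of `CC[N-:5]/[N+:9](C)=[N:2]/C.C[CH:6]=[CH2:8]>>CC[N:5]1[N:9](C)[N:2](C)[C@H:6](C)[CH2:8]1`. As drawn, from left to right, this step is a 1,3-dipolar cycloaddition of an azimine to an alkene.

The azimine `CC[N-:5]/[N+:9](C)=[N:2]/C` contains a chain of three nitrogen atoms, running from N5 through N9 to N2. N5 bears the ethyl group and the formal negative charge. N9 bears a methyl group and the formal positive charge, and it is joined to N2 by a double bond. N2 carries the remaining methyl group of the azimine. In the alkene `[CH2:8]=[CH:6]C`, the double bond joins C6, which bears the methyl group, to the methylene end C8.

Two bonds must form, N2-C6 and N5-C8, and these close a five-membered ring made up of N5, N9, N2, C6 and C8. The drawn product is `CC[N:5]1[N:9](C)[N:2](C)[C@H:6](C)[CH2:8]1`. In it, N5 keeps the ethyl group, N9 and N2 each keep a methyl group, and C8 links N5 to C6, the ring carbon with the methyl group. N2-N9 drops to a single bond, and C6-C8 drops to a single bond. The formal charges of the azimine are gone from the drawn product. The path followed here runs through the endo transition state, in which the five reacting atoms form a ring.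

Three matters are open: the place of the transition state on the path, the height of the barrier, and the extent of bond change at the saddle point.

In what follows, energies are given in electronic energy at B3LYP-D3(BJ)/def2-SVP in the gas phase and a barrier is counted from the complex of the two partners, unless something else is named. Likewise, by bond order is meant the Wiberg bond order in the IAO basis, by charge the IAO charge.

Attention goes to N2-C6 and N5-C8: at 24% of the stretch of the path in which the bonds change, the electronic energy at B3LYP-D3(BJ)/def2-SVP in the gas phase is 9.0 kcal/mol above the complex of the two partners, with N2-C6 at 2.49 Å (bond order 0.11), N5-C8 at 2.44 Å (0.13).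

Where does the transition state lie? 54% of the stretch of the path in which the bonds change lies before the transition state.

How high is the barrier? The saddle point carries a 14.7 kcal/mol barrier at B3LYP-D3(BJ)/def2-SVP in the gas phase, in electronic energy, above the complex of the two partners, beside an 18.7 kcal/mol barrier at ωB97M-V/def2-TZVP//B3LYP-D3(BJ)/def2-SVP in the gas phase, in electronic energy, above the complex of the two partners.

How far have the two forming bonds changed at the transition state? The two forming bonds have made 40% of their change in bond order at the transition state, on average: by that measure (under 40% early, over 60% late) it is central; where it lies on the way, in per cent of the stretch, is another measure. The path runs in one stage.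

Attention then returns to N2-C6 and N5-C8: at 98% of the stretch of the path in which the bonds change, the electronic energy at B3LYP-D3(BJ)/def2-SVP in the gas phase is 17.3 kcal/mol below the complex of the two partners, with N2-C6 at 1.62 Å (bond order 0.90), N5-C8 at 1.57 Å (0.94). From the point at 98% of that stretch the energy has 10.1 kcal/mol yet to fall to the minimum at the product end of the path. The step has a reaction energy of -27.4 kcal/mol at B3LYP-D3(BJ)/def2-SVP in the gas phase, in electronic energy, between the minima at the two ends of the path.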